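Two bonds have to be made in `[Br:2][C:8][Br:1].O=C1CCC[CH:3]=[CH:4]1>>O=C1CCC[C@@H:3]2[C@:8]([Br:2])([Br:1])[C@H:4]12`, C8-C4 and C8-C3, and C3-C4 drops to a single bond. As drawn, from left to right, this step is an addition of a singlet carbene to an alkene (cyclopropanation). The two reactants become one molecule, and the drawing shows neither a leaving group nor a by-product. C8 starts as the central atom of dibromocarbene, where it bears Br1 and Br2 and nothing else: two bonded neighbours, no hydrogen and no formal charge. The other reactant is cyclohexenone, a six-membered ring that holds a ketone carbonyl group, three methylene groups and one carbon-carbon double bond. That double bond joins C3 and C4, and each of these two atoms bears one hydrogen. The two ends of the double bond differ in their neighbours: C4 is joined directly to the carbonyl carbon, whereas C3 is joined to a methylene group of the ring. Both new bonds end at the same carbon, C8, and their other ends are the adjacent atoms C3 and C4. In the product, C8 has four bonded neighbours, namely C3, C4, Br1 and Br2, so both bromine atoms stay on the carbon that adds to the ring. C3 and C4 each go from three bonded neighbours to four, and each keeps its hydrogen. The product is a bicyclic ketone in which a three-membered ring shares one edge with the six-membered ring. The shared edge is the bond C3-C4, and the remaining corner of the new ring is C8, a carbon with two bromines on it and no hydrogen. The carbonyl group stays in place as drawn, still joined to C4, and the three methylene groups keep their positions between the carbonyl carbon and C3.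
How far a bond has come means the share that it has made of its change in Wiberg bond order between the path's two ends; energies are electronic, at B3LYP-D3(BJ)/def2-SVP, in the gas phase, counted from the complex of the two partners. 1.3 kcal/mol up to the saddle point, -60.2 kcal/mol from end to end of the path. The saddle point in numbers: C8-C4 2.65 Å (bond order 0.21) and C8-C3 2.25 Å (bond order 0.26). At the saddle point the two forming bonds have come 21% of their way on the mean; its class, 40 steps computed alike, has a median of 34%, with eight of ten from 24% to 38%: this step lies under the lower end of that span. Of these steps the half with a reaction energy of -47.4 kcal/mol or under has its saddle points at a median of 36%, the other half at 32%: 4 points apart, the more downhill half the further along, but step by step the tie runs the other way (a correlation of +0.31 between reaction energy and progress): in this class the two halves do not part clearly; this step is of the more downhill half. The 167 classes computed alike, cut in three by their median reaction energies: in the most downhill third (-107.9 kcal/mol to -35.0 kcal/mol) the classes' saddle points lie at a median of 26%, in the middle third at 39%, in the third at the uphill end (-7.8 kcal/mol to +38.4 kcal/mol) at 51%; this step's class, at -47.4 kcal/mol, is of the first third; for related steps textbooks know this direction, the more downhill the earlier the saddle point, as the Hammond postulate; inside this step's own class, as said, the halves do not show it. Within 10 points of the median of this step's class: there lie eight of ten or more of its steps, and so much a next step of the class has to allow for.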